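`C[C:7](=[O:5])[CH:3]=[C:6]=[O:8].FC(F)(F)[C:9]#[CH:2]>>C[c:7]1[o:5][cH:2][c:9](C(F)(F)F)[c:6](=[O:8])[cH:3]1`

`C[C:7](=[O:5])[CH:3]=[C:6]=[O:8].Clc1cccc([C:9]#[CH:2])c1>>C[c:7]1[o:5][cH:2][c:9](-c2cccc(Cl)c2)[c:6](=[O:8])[cH:3]1`

The pair shown is made of two reactions of a single class: from left to right as drawn, a [4+2] cycloaddition of an alpha-oxoketene with an alkyne to a 4H-pyran-4-one each time.

Same in both: the alpha-oxoketene on the left-hand side, and the set of bonds that change. That molecule is an open chain: a methyl group on C7, C7 double-bonded to O5 and single-bonded to C3, C3 double-bonded to C6, and C6 double-bonded to O8. Its partner on the left is a terminal alkyne, with the hydrogen on C2 and the varied group on C9.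

The right-hand side of each reaction is one molecule, built on a six-membered ring with one oxygen in the ring and a carbonyl group on the ring carbon across from that oxygen. Going round: O5, C2, C9, C6, C3, C7, back to O5. New on the right are two bonds, O5-C2 and C6-C9. Nothing is gone outright: each pair of atoms bonded on the left stays bonded on the right. O5-C7 drops to a single bond, C3-C6 drops to a single bond, C2-C9 drops to a double bond, and C7-C3 rises to a double bond.

The one changed group is on C9: a trifluoromethyl group in the trifluoromethyl member, a 3-chlorophenyl group in the 3-chlorophenyl member. On the left it sits on an alkyne carbon, at one end of C2-C9. On the right it sits on the same atom, now a ring carbon between C2 and C6. So in both members, on both sides, the group is attached directly to an atom whose bonds change.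

Lower means more negative or less positive, and a lower member is named only where the two differ by more than 1.0 kcal/mol; the same structures, those optimised at B3LYP-D3(BJ)/def2-SVP, are used at both levels; only the level changes; the reaction energies stay electronic and in the gas phase; either member's reaction energy is a difference between the separate, relaxed molecules of the two sides: right-hand side less left-hand side.

At M06-2X/def2-TZVP the trifluoromethyl member shows a reaction energy of -62.4 kcal/mol, the 3-chlorophenyl member one of -55.7 kcal/mol: a difference of 6.7 kcal/mol, and the trifluoromethyl member lies lower.

The trifluoromethyl member has a reaction energy of -61.8 kcal/mol at ωB97M-V/def2-TZVP, the 3-chlorophenyl member one of -55.8 kcal/mol; the two differ by 6.0 kcal/mol, with the trifluoromethyl member the lower.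

Subtracting the trifluoromethyl member's reaction energy from the 3-chlorophenyl member's gives the energy of a formal exchange: the 3-chlorophenyl member's reaction forwards, the trifluoromethyl member's backwards.

Putting ωB97M-V/def2-TZVP in place of M06-2X/def2-TZVP shifts the trifluoromethyl member's reaction energy by +0.6 kcal/mol and the 3-chlorophenyl member's by -0.1 kcal/mol; the difference reads +6.7 kcal/mol at M06-2X/def2-TZVP and +6.0 kcal/mol at ωB97M-V/def2-TZVP and so changes by 0.7 kcal/mol.

From 229 reactions of this class 333 pairs were formed and counted: signs aside, the median is 0.5 kcal/mol for a reaction energy's shift and 0.3 kcal/mol for a difference's change, and 0.6 kcal/mol bounds the change in eight pairs out of ten; a lower member is named at M06-2X/def2-TZVP in 214 pairs; at ωB97M-V/def2-TZVP that member stays lower in 202, gives way in none, and the call is too close in 12; this pair is part of that count.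

On a further pair from this class, estimate the difference at ωB97M-V/def2-TZVP by the one at M06-2X/def2-TZVP; eight times out of ten the two lie within 0.6 kcal/mol; the lower member stays the lower in 202 of 214 pairs that can be ranked; the 0.3 kcal/mol of a difference compares with 0.5 kcal/mol for a reaction energy on its own: larger, though not double; agreement between the two settings is counted; the accuracy of either level is a separate matter.

Held against that rule, this pair's difference changes by 0.7 kcal/mol, outside the rule's 0.6 kcal/mol; the trifluoromethyl member stays the lower member, at M06-2X/def2-TZVP and at ωB97M-V/def2-TZVP.

How often such an estimate holds was counted on some computed cases of the class; for further cases it may hold less often.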